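`CCOC(=O)/[CH:5]=[CH:2]\[CH2:8][N:6]=[N+:7]=[N-:4]`

An ethyl ester group sits on C5 and an azide group, bound through N6, sits on C8 in the reaction as drawn, `CCOC(=O)/[CH:5]=[CH:2]\[CH2:8][N:6]=[N+:7]=[N-:4]>>CCOC(=O)[C@@H:5]([CH:2]=[CH2:8])[N:4]=[N+:7]=[N-:6]`. The step drawn here, read from left to right, is a [3,3]-sigmatropic shift of an allylic azide (Winstein rearrangement). The reactant is an ethyl ester of a four-carbon chain: C5 is joined to the ester carbon, to one hydrogen and, by a double bond, to C2, while C2 carries one hydrogen and is joined by a single bond to C8, a methylene carbon. The double bond is drawn with the ester group and C8 cis to each other. In the azide group of the reactant, N6 is the nitrogen bound to carbon, N7 the central nitrogen with the positive formal charge, and N4 the terminal nitrogen with the negative formal charge. The product is an ethyl ester in which C5 is a stereocentre, drawn with one configuration; it bears one hydrogen, the ester carbon, C2 and an azide group bound through N4. C2 and C8 make up a vinyl group, with C8 as its methylene end. N6 is the terminal nitrogen of the product's azide group and has the negative formal charge. On the product side N4-C5 is the new bond and N6-C8 is gone. C2-C5 drops to a single bond, and C8-C2 rises to a double bond. The comparison is of electronic energies in the gas phase; reaction energies are differences between the reactant and the product, each at its lowest located minimum; only the level of the energy changes: the geometries are those of B3LYP-D3(BJ)/def2-SVP. For this step the calculation gives a reaction energy of 2.8 kcal/mol at M06-2X/def2-TZVP and of 2.6 kcal/mol at ωB97M-V/def2-TZVP: the reaction energy shifts by -0.2 kcal/mol. Over 108 counted steps of this class, the median shift is -0.7 kcal/mol, with eight of ten between -1.0 kcal/mol and -0.1 kcal/mol; among those counted, this step lies inside that span. For a further step of this class, take 0.7 kcal/mol off the value at M06-2X/def2-TZVP, and the result estimates its reaction energy at ωB97M-V/def2-TZVP, usually to within 0.6 kcal/mol, that span's farthest reach from its median; what the margin covers is the shift's spread among the counted steps, not the error of either level. Worked on this step, 2.8 kcal/mol less 0.7 kcal/mol makes 2.1 kcal/mol, where ωB97M-V/def2-TZVP gives 2.6 kcal/mol; 0.5 kcal/mol apart, inside the margin.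

How often such an estimate holds was counted on some computed cases of the class; for further cases it may hold less often.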